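`[CH:5]#[CH:7].c1cncc([S:9][OH:2])c1>>c1cncc([S@:9]([CH:7]=[CH2:5])=[O:2])c1`

`[CH:5]#[CH:7].C[Si](C)(C)C[S:9][OH:2]>>C[Si](C)(C)C[S@@:9]([CH:7]=[CH2:5])=[O:2]`

The two reactions shown share their class: either one, taken from left to right as drawn, is a syn addition of a sulfenic acid to an alkyne over five centres, giving the vinyl sulfoxide.

The single change between the two reactions is the group on S9: a 3-pyridyl ring in the 3-pyridyl member, a (trimethylsilyl)methyl group in the (trimethylsilyl)methyl member. The left-hand side of each reaction holds two molecules: acetylene, with C5 and C7 joined by a triple bond, and a sulfenic acid, in which S9 carries the group and a hydroxyl made of O2 and H2. The right-hand side holds one molecule, a vinyl sulfoxide. Both members make the same bond changes. The right-hand side has two new bonds: C7-S9 forms, which puts the vinyl unit on sulfur, and C5-H2 forms, which places on C5 the hydrogen that stood on O2. O2-H2 breaks. C5-C7 is drawn as a double bond on the right, and the bond from S9 to O2 is drawn double there too. The changed group stands on S9 on both sides, directly on an atom whose bonds change. In the 3-pyridyl member a ring carbon is bonded to S9, with the ring nitrogen three bonds from S9. In the (trimethylsilyl)methyl member a methylene carbon is bonded to S9, with silicon two bonds from S9.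

The same structures, those optimised in the gas phase, are used in both media; the four reaction energies are electronic energies, computed at B3LYP-D3(BJ)/def2-SVP; for both members the reaction energy is taken between the separate, relaxed molecules of the two sides, right-hand side less left-hand side; which member has the lower, that is the more negative, reaction energy is said only for differences above 1.0 kcal/mol.

In the gas phase the reaction energy of the 3-pyridyl member is -25.9 kcal/mol and that of the (trimethylsilyl)methyl member -30.0 kcal/mol; the (trimethylsilyl)methyl member's reaction energy is the lower of the two, by 4.1 kcal/mol.

Taken in a conductor-like polarizable continuum model of acetonitrile, the reaction energy is -23.9 kcal/mol in the 3-pyridyl member's case and -28.5 kcal/mol in the (trimethylsilyl)methyl member's: the (trimethylsilyl)methyl member is lower in reaction energy by 4.6 kcal/mol.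

On paper, the (trimethylsilyl)methyl member's reaction forwards and the 3-pyridyl member's backwards add up to an exchange, whose energy is the (trimethylsilyl)methyl member's reaction energy less the 3-pyridyl member's.

From the gas phase to the conductor-like model of acetonitrile, +2.0 kcal/mol is the shift of the 3-pyridyl member's reaction energy and +1.5 kcal/mol that of the (trimethylsilyl)methyl member's; the difference between the two changes by 0.5 kcal/mol, from -4.1 kcal/mol to -4.6 kcal/mol.

From 200 reactions of this class 279 pairs were formed and counted: signs aside, the median is 0.9 kcal/mol for a reaction energy's shift and 0.5 kcal/mol for a difference's change, and 1.0 kcal/mol bounds the change in eight pairs out of ten; 191 pairs can be ranked in the gas phase, and in the conductor-like model of acetonitrile the ranking is unchanged in 176, reversed in none and lost, as too close, in 15; this pair was itself counted for the class.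

In the case of one more pair from this class, estimate the difference in the conductor-like model of acetonitrile by the one in the gas phase; eight times out of ten the two lie within 1.0 kcal/mol; the lower member stays the lower in 176 of 191 pairs that can be ranked; one reaction energy alone shifts by 0.9 kcal/mol in the median, more than the 0.5 kcal/mol of a difference but short of double; agreement between the two settings is counted; the accuracy of the continuum model is a separate matter.

For this pair the rule is off by 0.5 kcal/mol, a miss within the 1.0 kcal/mol that covers eight pairs in ten; in the gas phase as in the conductor-like model of acetonitrile, the lower reaction energy belongs to the (trimethylsilyl)methyl member.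

How often such an estimate holds was counted on some computed cases of the class; for further cases it may hold less often.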